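`C[C@@]1(C(F)(F)F)C[C@:2]2(C)[N:3]=[N:7][C@H:4]1[N:6]=[N:8]2>>C[C@@]1(C(F)(F)F)C[C:2](C)=[N:3][N:7]=[CH:4]1.[N:6]#[N:8]`

`CC1(C)C[C@@:2]2(C)[N:3]=[N:7][C@@H:4]1[N:6]=[N:8]2>>CC1(C)C[C:2](C)=[N:3][N:7]=[CH:4]1.[N:6]#[N:8]`

The two reactions shown share their class: either one, taken from left to right as drawn, is a retro-Diels-Alder loss of dinitrogen from the bridged adduct of an azine and an alkene or allene.

The two structures differ in one group: a trifluoromethyl group in the trifluoromethyl member and a methyl group in the methyl member, on a ring carbon that carries a second methyl group in both. The left-hand side of each reaction holds one bicyclic molecule with bridgeheads C2 and C4, with a methyl group on C2 and a hydrogen on C4. Three two-atom bridges link these bridgeheads: N3-N7, N6-N8, and the substituted ring carbon with a methylene carbon. The right-hand side holds two molecules: dinitrogen, made of N6 and N8, and a six-membered ring of C2, N3, N7, C4, the methylene carbon and the substituted carbon. In both members, C2-N8 and N6-C4 break. C2-N3 and C4-N7 each rise to a double bond, N3-N7 drops to a single bond, and N6-N8 rises to a triple bond. On each side, the changed group stands on a direct neighbour of C4, and the methylene carbon lies between its ring carbon and C2.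

Which member has the lower, that is the more negative, reaction energy is said only for differences above 1.0 kcal/mol; a reaction energy is, for both members, the difference between the separate, relaxed molecules of the two sides, left-hand side subtracted from right-hand side; the same structures, those optimised in the gas phase, are used in both media; what is compared throughout is the electronic reaction energy at B3LYP-D3(BJ)/def2-SVP. The trifluoromethyl member has a reaction energy of -35.0 kcal/mol in the gas phase, the methyl member one of -32.5 kcal/mol; the trifluoromethyl member's reaction energy is the lower of the two, by 2.5 kcal/mol. In a conductor-like polarizable continuum model of acetonitrile the reaction energy of the trifluoromethyl member is -35.4 kcal/mol and that of the methyl member -33.2 kcal/mol; the difference comes to 2.2 kcal/mol, and the lower value belongs to the trifluoromethyl member. The difference, the methyl member's reaction energy less the trifluoromethyl member's, is itself a reaction energy: that of a formal exchange, the methyl member's reaction run forwards and the trifluoromethyl member's run backwards. The step from the gas phase to the conductor-like model of acetonitrile changes the reaction energy of the trifluoromethyl member by -0.4 kcal/mol and that of the methyl member by -0.7 kcal/mol; the difference between the two changes by 0.3 kcal/mol, from +2.5 kcal/mol to +2.2 kcal/mol. For this class the count runs over 416 pairs, which draw on 385 reactions: one reaction energy shifts by 2.4 kcal/mol and a pair's difference by 0.3 kcal/mol (median sizes); in eight pairs out of ten the difference changes by 0.7 kcal/mol at most; for the 191 pairs that can be ranked in the gas phase, the ranking in the conductor-like model of acetonitrile is the same in 157, reversed in none and too close to call in 34; the pairs counted for the class include this pair. If a pair is a new one of this class, take the difference as it stands in the gas phase and use that value in the conductor-like model of acetonitrile: eight pairs out of ten stay within 0.7 kcal/mol; of the 191 ranked pairs the ranking survives in 157; for a single reaction energy the median shift is 2.4 kcal/mol: at least twice a difference's 0.3 kcal/mol; the counts compare one setting with the other and give no verdict on the continuum model. This pair's own difference changes by 0.3 kcal/mol between the two settings, within the rule's 0.7 kcal/mol; in the gas phase as in the conductor-like model of acetonitrile, the lower reaction energy belongs to the trifluoromethyl member.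

How often such an estimate holds was counted on some computed cases of the class; for further cases it may hold less often.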